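`C=C/[CH:9]=[CH:1]\[CH:6]=[CH:8]/[CH2:2]c1ccoc1>>C=C[CH2:9]/[CH:1]=[CH:6]\[CH:8]=[CH:2]\c1ccoc1`

`C=C/[CH:9]=[CH:1]\[CH:6]=[CH:8]/[CH2:2]C(N)=O>>C=C[CH2:9]/[CH:1]=[CH:6]\[CH:8]=[CH:2]\C(N)=O`

One class holds both reactions shown: taken from left to right as drawn, either one is a [1,5]-sigmatropic hydrogen shift.

Same in both: an open chain of seven carbons, with a vinyl group at one end on C9 and C2 at the other end, labelled alike throughout. Left-hand side: a triene in which C2 is the saturated carbon, carrying H2, one further hydrogen and the varied group, while C1-C9 and C6-C8 are drawn as double bonds. Right-hand side: an isomer in which C9 is the saturated carbon, carrying the former H2, and C2 is a double-bond carbon, carrying one hydrogen and the varied group.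

Bond changes, for both members alike: the right-hand side has the H2-C9 bond, and the H2-C2 bond is gone. C2-C8 rises to a double bond, and so does C6-C1. C8-C6 drops to a single bond, and so does C1-C9.

The one change of group is on C2. The 3-furyl member has a furan ring there, joined through a ring carbon with no bond to the ring oxygen. The carbamoyl member has a carbamoyl group there, joined through its carbonyl carbon. On both sides of both reactions, the group sits directly on C2, an atom whose bonds change.

The four reaction energies are electronic energies, computed for the gas phase; two reaction energies within 1.0 kcal/mol of each other are too close to call; otherwise the more negative one is named as the lower; structures are not part of the comparison: reactants and products are those optimised at B3LYP-D3(BJ)/def2-SVP for both levels; one definition serves both members: right-hand side less left-hand side, taken between the reactant and the product, each at its lowest located minimum.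

The 3-furyl member has a reaction energy of 0.1 kcal/mol at B3LYP-D3(BJ)/def2-SVP, the carbamoyl member one of 3.3 kcal/mol: the 3-furyl member is lower in reaction energy by 3.2 kcal/mol.

At B3LYP-D3(BJ)/def2-TZVP the reaction energy of the 3-furyl member is -0.2 kcal/mol and that of the carbamoyl member 3.4 kcal/mol: the 3-furyl member is lower in reaction energy by 3.6 kcal/mol.

The difference, the carbamoyl member's reaction energy less the 3-furyl member's, is itself a reaction energy: that of a formal exchange, the carbamoyl member's reaction run forwards and the 3-furyl member's run backwards.

The 3-furyl member's reaction energy shifts by -0.3 kcal/mol between B3LYP-D3(BJ)/def2-SVP and B3LYP-D3(BJ)/def2-TZVP; the carbamoyl member's shifts by +0.1 kcal/mol: the difference goes from +3.2 kcal/mol to +3.6 kcal/mol, a change of 0.4 kcal/mol.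

For 243 counted pairs from 139 reactions of the class, the median shift of a reaction energy is 0.4 kcal/mol in size, the median change of a difference 0.3 kcal/mol; eight in ten differences change by 0.6 kcal/mol or less; a lower member is named at B3LYP-D3(BJ)/def2-SVP in 143 pairs; at B3LYP-D3(BJ)/def2-TZVP that member stays lower in 124, gives way in none, and the call is too close in 19; the pairs counted for the class include this pair.

In the case of one more pair from this class, take the difference at B3LYP-D3(BJ)/def2-TZVP to be its value at B3LYP-D3(BJ)/def2-SVP: within 0.6 kcal/mol of that value eight times out of ten; of the 143 ranked pairs the ranking survives in 124; single reaction energies are shifted more, but less than twice as much: 0.4 kcal/mol against 0.3 kcal/mol in the median; what is measured is the change of level, not the error of either level.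

This pair's own difference changes by 0.4 kcal/mol between the two settings, within the rule's 0.6 kcal/mol; and the 3-furyl member keeps the lower reaction energy from B3LYP-D3(BJ)/def2-SVP to B3LYP-D3(BJ)/def2-TZVP.

How often such an estimate holds was counted on some computed cases of the class; for further cases it may hold less often.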